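The forecaster could see the two drawn molecules, the product, the list of changing bonds and the method to be used; it could see no energy, no geometry and no bond order. As for the two molecules, partner A is `O=[CH:4]O`, which bears C4 and H4, and partner B is `[H]/[N:5]=[C:2](\O)[N:3]=[C:6]=C`, which bears C2, N3, N5 and C6. The whole labelled step is `O=[CH:4]O.[H]/[N:5]=[C:2](\O)[N:3]=[C:6]=C>>C=[C:6](/[N:3]=[C:2](/O)[NH2:5])[C:4](=O)O`. The changes can be read off the drawing. The bond C4-H4 breaks, the bond N5-H4 forms, and the bond C4-C6 forms. The hydrogen H4 thus leaves the formyl carbon and ends on the imine nitrogen, while the formyl carbon becomes attached to the central carbon of the cumulated unit. The reacting atoms C4, C6, N3, C2, N5 and H4 close a ring of six at the transition state.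

The forecaster reasoned that the hard part would be the breaking of a bond between a formyl carbon and its hydrogen. It thought that such a bond is strong and poorly polarized. The barrier should therefore exceed the cost of a plain proton transfer between heteroatoms, even with a ring of six and a good electrophilic carbon. The forecaster argued that a new carbon-carbon bond and a new bond from nitrogen to hydrogen would repay the loss of one pi bond and of the formyl bond to hydrogen. The forecaster judged that hydrogen transfers from carbon are usually symmetric at the saddle point. The migrating hydrogen was expected to sit roughly midway between its two partners, and the transition state was expected to be central.

The geometry comes next. The hydrogen starts from a C4-H4 distance of 1.11 Å at the reactant end of the path, and the saddle point shows a C4-H4 distance of 1.39 Å at the transition state. On this bond, the forecast of 1.38 Å for C4-H4 was 0.01 Å too short, which counts as a hit. On the nitrogen side the calculation gives an N5-H4 distance of 1.30 Å, against an N5-H4 distance of 1.01 Å at the product end of the path. On this contact, the blind forecast of 1.32 Å for N5-H4 at the transition state was 0.02 Å too long, which counts as a hit. The carbon-carbon contact stands at a C4-C6 distance of 2.27 Å. The saddle point has a single imaginary frequency of 1513i cm-1; of the stretching of the three forming and breaking bonds in the imaginary mode, C4-H4 makes up 50%, and of the stretching of the three forming and breaking bonds in the imaginary mode, N5-H4 makes up 49%.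

How far have the bonds come? For this question, the charges are IAO charges and the bond orders are of Wiberg's kind, in the IAO basis, at B3LYP-D3(BJ)/def2-SVP. The calculation finds that C4-H4 stands at 50% of its change in bond order at the transition state, that N5-H4 stands at 46% of its change in bond order and that C4-C6 stands at 24% of its change in bond order. Further, on average the three forming and breaking bonds stand at 40% of their change in bond order. On the position of the saddle point, the blind forecast that the transition state would be central holds: the transition state is central.

The height of the climb remains. By convention, energies are given in electronic energy at ωB97M-V/def2-TZVP//B3LYP-D3(BJ)/def2-SVP in the gas phase, unless something else is named, and a barrier is counted from the separated molecules. The cost of bending each molecule is available: the electronic distortion energy of partner A at B3LYP-D3(BJ)/def2-SVP in the gas phase, 23.1 kcal/mol, is larger than that of partner B, 17.4 kcal/mol. Against this stands an electronic interaction energy of -18.0 kcal/mol between the two distorted partners at the transition state at B3LYP-D3(BJ)/def2-SVP in the gas phase. At the level of the geometry the calculation gives a 22.4 kcal/mol barrier in electronic energy above the separated molecules at B3LYP-D3(BJ)/def2-SVP in the gas phase. The refined energy yields a 29.8 kcal/mol barrier in electronic energy above the separated molecules at ωB97M-V/def2-TZVP//B3LYP-D3(BJ)/def2-SVP in the gas phase. On this quantity, the blind forecast of 36.0 kcal/mol for the barrier in electronic energy above the separated molecules at ωB97M-V/def2-TZVP//B3LYP-D3(BJ)/def2-SVP in the gas phase was 6.2 kcal/mol too high.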